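Notes for later, the propene step. Groups at the reacting atoms, read off `C=[CH:1]C.[H]/N=[C:6](\N)[N:2](C)C>>C[NH:2]C.[H]/N=[C:6](\N)[C:1](=C)C`: C1 carries a methyl group, a methylene end and H1, while C6 carries an imine nitrogen with its own hydrogen, an amino group and N2, and N2 carries two methyl groups.

The steps of one class all share one pattern of changing bonds between the same elements; in this step a carbon-carbon bond forms, a hydrogen-nitrogen bond forms, a carbon-hydrogen bond breaks and a carbon-nitrogen bond breaks; the members are steps that start from two molecules, taken from a public data set and computed anew. In the steps of one class the same bonds change and the same ones share an atom; the members have at most 10 non-hydrogen atoms.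

Now the two molecules. Propene, `C=[CH:1]C`, reacts at its middle carbon: C1 is a carbon of the double bond, and it is the one holding the methyl group. The partner, `[H]/N=[C:6](\N)[N:2](C)C`, is a guanidine with both methyl groups on one nitrogen. C6 is bound to three nitrogens, one of them by a double bond. N2 bears no hydrogen as drawn, and the other two nitrogens on C6 do.

In this step C1-H1 breaks, N2-C6 breaks, C6-C1 forms and N2-H1 forms. At the saddle point C1, H1, N2 and C6 make up a ring of four atoms. The products are dimethylamine, `C[NH:2]C`, in which N2 now bears the former H1, and `[H]/N=[C:6](\N)[C:1](=C)C`, in which C6 now bears C1 in place of N2, and C1 bears C6 in place of H1.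

One level throughout, B3LYP-D3(BJ)/def2-SVP, gas phase, geometries and harmonic frequencies included; in this class two molecules meet at the saddle point; each barrier is taken from the separated molecules. The energy that vibrations keep at absolute zero, the zero-point energy, differs between starting point and saddle point: that difference is added to the electronic barrier. The electronic barrier of this step, 68.6 kcal/mol, becomes 68.1 kcal/mol with zero-point energy: the correction amounts to -0.5 kcal/mol. 130 steps counted for the class: a median correction of -1.6 kcal/mol, four in five between -2.6 kcal/mol and -0.4 kcal/mol; this step's correction lies inside that range. The rule to carry over: electronic barrier less 1.6 kcal/mol gives the barrier with zero-point energy, within 1.2 kcal/mol for at least four in five counted steps. Here: 68.6 kcal/mol less 1.6 kcal/mol leaves 67.0 kcal/mol, against 68.1 kcal/mol computed: 1.1 kcal/mol apart, inside the margin.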